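Read the drawing before anything else: `Clc1ccccc1[C:6]1=[C:8](Cl)[C@H:1]2CC[C@@H:9]1[C:3]2=[O:5]>>[O+:5]#[C-:3].Clc1ccccc1[C:6]1=[CH:9]CC[CH:1]=[C:8]1Cl`. On the left stands a bicyclic ketone, a six-membered carbon ring spanned by a one-carbon carbonyl bridge. The carbonyl carbon C3, double-bonded to O5, is joined to C1 and C9, two ring carbons that each carry one hydrogen. Next to C1 lies C8, which bears a chlorine atom; next to C9 lies C6, which bears an aryl ring with its own chlorine ortho to the attachment. C6 and C8 share the double bond of the left-hand structure, and two methylene groups complete the ring. Comparing the two sides, C1-C3 breaks and C9-C3 breaks, so C3 leaves with O5 as carbon monoxide. C1-C8 rises to a double bond, C6-C9 rises to a double bond, C3-O5 rises to a triple bond, and C8-C6 drops to a single bond. As drawn, from left to right, this step is a cheletropic loss of carbon monoxide from a cyclic ketone to a diene.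

What has to be known now? How high is the barrier of this step, and is that height one number or several? A height needs its terms before it means anything: which energy, counted from where, by which method. The setting, unless another is named: electronic energy, ωB97M-V/def2-TZVP//B3LYP-D3(BJ)/def2-SVP, the gas phase, with a barrier measured from the reactant at its lowest located minimum. For the saddle point of this loss of carbon monoxide, the calculation finds a 38.1 kcal/mol barrier above the reactant at its lowest located minimum, in electronic energy at ωB97M-V/def2-TZVP//B3LYP-D3(BJ)/def2-SVP in the gas phase.

A sceptic then asks what becomes of that figure when the structures stay fixed and only the method is exchanged. Level after level on the same structures (the saddle point and the minima on both sides, from B3LYP-D3(BJ)/def2-SVP), the barrier in electronic energy above the reactant at its lowest located minimum in the gas phase reads 35.4 kcal/mol at B3LYP-D3(BJ)/def2-SVP, 36.5 kcal/mol at M06-2X/6-31G(d), 42.2 kcal/mol at PBE0-D3(BJ)/def2-SVP, 43.1 kcal/mol at ωB97X-D/def2-SVP and 38.1 kcal/mol at ωB97M-V/def2-TZVP. How large is each departure from the method that supplied the geometries? With B3LYP-D3(BJ)/def2-SVP as the reference, PBE0-D3(BJ)/def2-SVP//B3LYP-D3(BJ)/def2-SVP gives a barrier, counted from the reactant at its lowest located minimum, that is 6.8 kcal/mol higher, in electronic energy in the gas phase. The same question goes to one more method. With B3LYP-D3(BJ)/def2-SVP as the reference, ωB97X-D/def2-SVP//B3LYP-D3(BJ)/def2-SVP gives a barrier, counted from the reactant at its lowest located minimum, that is 7.7 kcal/mol higher, in electronic energy in the gas phase.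

One question remains: where does the step lead, with carbon monoxide and the diene `ClC1=CCCC=C1c1ccccc1Cl` on the right? The geometry method yields a reaction energy that comes to 9.3 kcal/mol between the minima at the two ends of the path, in electronic energy at B3LYP-D3(BJ)/def2-SVP in the gas phase. The step shows a reaction energy that comes to 6.9 kcal/mol between the minima at the two ends of the path, in electronic energy at ωB97M-V/def2-TZVP//B3LYP-D3(BJ)/def2-SVP in the gas phase.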